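`C[N+:5](=[CH2:2])[N-:7]C(=O)c1ccccc1.CO[C:3]#[CH:8]`

C2-C8 and N7-C3 must form in `C[N+:5](=[CH2:2])[N-:7]C(=O)c1ccccc1.CO[C:3]#[CH:8]>>CO[C:3]1=[CH:8][CH2:2][N:5](C)[N:7]1C(=O)c1ccccc1`: which other bonds change, what is the barrier of the step, and where does that barrier stand among its class? As drawn, from left to right, this step is a 1,3-dipolar cycloaddition of an azomethine imine to an alkyne. The azomethine imine `[CH2:2]=[N+:5](C)[N-:7]C(=O)c1ccccc1` has a chain of three atoms, C2, N5 and N7. C2 is a methylene end, doubly bonded to N5. N5 carries the formal positive charge and a methyl group. N7, singly bonded to N5, carries the formal negative charge and a benzoyl group, attached through its carbonyl carbon. In the alkyne `[CH:8]#[C:3]OC`, the triple bond joins C3, which bears a methoxy group, to C8, the terminal carbon with its one hydrogen. As drawn, the methylene end C2 joins the terminal carbon C8, and N7 joins the methoxy-bearing carbon C3. No bond breaks outright: C2-N5 drops to a single bond, and C8-C3, a triple bond in the alkyne, is a double bond in the product. The neutral product `CO[C:3]1=[CH:8][CH2:2][N:5](C)[N:7]1C(=O)c1ccccc1` has a new five-membered ring containing C2, C8, C3, N7 and N5, with the two nitrogens adjacent and both formal charges gone. C2 now bears two hydrogens and the bonds to N5 and C8, while N7 bears the benzoyl group and the bonds to N5 and C3. Counted from the separated molecules: electronic energies, gas phase, geometries from B3LYP-D3(BJ)/def2-SVP throughout. At B3LYP-D3(BJ)/def2-SVP this step's barrier is 3.4 kcal/mol, at ωB97M-V/def2-TZVP 8.5 kcal/mol: a move by +5.1 kcal/mol. Its class, 392 steps computed alike, has a median of +5.2 kcal/mol for that change, with eight of ten from +4.0 kcal/mol to +6.7 kcal/mol: this step lies inside that span. For a next step computed alike expect the barrier at ωB97M-V/def2-TZVP within 1.5 kcal/mol of its barrier at B3LYP-D3(BJ)/def2-SVP plus the class's median: among the steps counted the allowance covered eight of ten or more. The bare distance between this step's two barriers is 5.1 kcal/mol; the sum with the median is 8.6 kcal/mol, 0.1 kcal/mol the distance left: within the allowance. This step belongs to the 392 steps counted.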